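The dipole `CC(=O)/[CH:1]=[N+:4](\C)[CH2-:9]` has three reacting atoms in a row: C1 bears an acetyl group and a hydrogen, N4 in the middle bears a methyl group and the positive formal charge, and C9 is a methylene end with the negative formal charge. N4 is doubly bonded to C1 and singly bonded to C9. The alkene `C/[CH:6]=[CH:2]\[N+](=O)[O-]` has a methyl group on C6 and a nitro group on C2, and these two carbons share the double bond. The product as drawn is `CC(=O)[C@H:1]1[N:4](C)[CH2:9][C@@H:2]([N+](=O)[O-])[C@H:6]1C`.

The step drawn here, read from left to right, is a 1,3-dipolar cycloaddition of an azomethine ylide to an alkene.

Reading the labels across the arrow, C1 is now bonded to C6 and C9 to C2, so two bonds form, C1-C6 and C9-C2, and C6-C2 and C1-N4 each drop to a single bond. The drawn product holds a ring of five atoms, four carbons and one nitrogen. Around that ring the acetyl group stays on C1 and the nitro group stays on C2. C6, with its methyl group, is the neighbour of C1, and C2 is the neighbour of C9. N4 keeps its methyl group, is bonded to C1 and C9, and carries no formal charge. Three ring carbons, C1, C2 and C6, have their configuration drawn. The path taken up here runs through an endo transition state, with the acetyl carbonyl group s-cis to the reacting double bond beside it.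

For the energies along the way, the level is B3LYP-D3(BJ)/def2-SVP in the gas phase, the energies are given in electronic energy and a barrier is counted from the complex of the two partners, unless something else is named. For the changes in the bonds, by bond order is meant the Wiberg bond order in the IAO basis, by charge the IAO charge. Attention on the way from the reactant end goes to the pairs C1 and C6, and C9 and C2. 24% into the stretch of the path in which the bonds change, the electronic energy at B3LYP-D3(BJ)/def2-SVP in the gas phase stands at 4.1 kcal/mol above the complex of the two partners; C1-C6 is 2.50 Å long (bond order 0.18), C9-C2 is 2.58 Å long (0.13).

Where does the transition state lie? The transition state lies at 41% of the stretch of the path in which the bonds change. How high does it stand? The calculation arrives at a barrier of 5.5 kcal/mol above the complex of the two partners, in electronic energy at B3LYP-D3(BJ)/def2-SVP in the gas phase. Taken at a second level, the same climb comes to a barrier of 6.0 kcal/mol above the complex of the two partners, in electronic energy at ωB97M-V/def2-TZVP//B3LYP-D3(BJ)/def2-SVP in the gas phase. How far have the two forming bonds come at that point? At the transition state the two forming bonds stand, on average, at 29% of their change in bond order; under 40% counts as early and over 60% as late, so it is early; the per cent of the stretch measures something else, the place on the way. Along the path the bonds change in one stage.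

The bonds to look at are C1-C6 and C9-C2. 100% into the stretch of the path in which the bonds change, the electronic energy at B3LYP-D3(BJ)/def2-SVP in the gas phase stands at 29.0 kcal/mol below the complex of the two partners; C1-C6 is 1.65 Å long (bond order 0.90), C9-C2 is 1.63 Å long (0.91). From the point at 100% of that stretch the energy has 5.9 kcal/mol yet to fall to the minimum at the product end of the path. The calculation gives a -34.9 kcal/mol reaction energy between the minima at the two ends of the path, in electronic energy at B3LYP-D3(BJ)/def2-SVP in the gas phase. For steps of this kind the more reliable ωB97M-V/def2-TZVP puts the reaction energy about 9 kcal/mol lower than B3LYP-D3(BJ)/def2-SVP does, which would make it about -44 kcal/mol for this step.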